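Two bonds break in this step and none forms: `O[C@@H:1]1[O:2][CH:6]=[CH:4]1>>O[CH:1]=[O:2].[CH:6]#[CH:4]`. As drawn, the starting material is a four-membered ring of three carbons and one oxygen, with a hydroxyl group on the saturated carbon and a double bond between the other two carbons. C1-C4 breaks and C6-O2 breaks, and the ring comes apart into formic acid and acetylene. In the calculation, the product end of the path is one complex in which the product molecules lie side by side.

Reactant end of the path, transition state, product end: in that order, the labelled atoms' IAO charges, at B3LYP-D3(BJ)/def2-SVP, in e: C1 0.29, 0.41, 0.41; O2 -0.40, -0.28, -0.44; C6 0.09, -0.07, -0.20; C4 -0.31, -0.51, -0.21.

C4 is the alkene carbon joined to the carbon that bears the hydroxyl group, and O2 is the ring oxygen. For these two atoms, C4 is more negative at the transition state than at either end of the path: by 0.20 e than at the reactant end, by 0.30 e than at the product end; O2 is more positive at the transition state than at either end of the path: by 0.12 e than at the reactant end, by 0.16 e than at the product end. C1 is the carbon that carries the hydroxyl group, and it has the ring oxygen as its neighbour. The computed charges show that among the labelled atoms O2 and C1 have become more positive on the way to the transition state, by 0.12 e and 0.12 e, more than any other.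

Again reactant end, transition state, product end of the path: the Wiberg orders (IAO basis, at B3LYP-D3(BJ)/def2-SVP) of the bonds that change: C1-C4 0.98, 0.22, 0.00; C6-O2 1.07, 0.73, 0.02; C1-O2 0.83, 1.38, 1.81; C6-C4 1.79, 2.05, 2.98.

C1-C4 is the ring's carbon-carbon single bond, and C6-O2 joins the ring oxygen to the other alkene carbon. By the computed orders, among the bonds that form or break the one furthest along at the transition state is C1-C4, which breaks, at 78% of its change in bond order; the one least far along is C6-O2, which breaks, at 33%. C6-O2 and C1-C4 make up 52% and 48% of the stretching of the two breaking bonds in the transition state's imaginary mode (374i cm-1): about even shares. The Wiberg orders of an atom's own changing bonds, summed at the reactant end of the path, then at the transition state, then at the product end: C4 (C1-C4 and C6-C4): 2.77, 2.27, 2.98, with its lowest value at the transition state; O2 (C6-O2 and C1-O2): 1.90, 2.11, 1.83, with its highest value at the transition state; C1 (C1-C4 and C1-O2): 1.81, 1.60, 1.81, with its lowest value at the transition state. Lowest at the transition state, by 0.10 or more against both ends, in 95, neither lowest nor highest by that much in 5, highest in 0: that is how the sum of the orders of an atom's changing bonds stands in every 100 labelled atoms, in the steps computed for this set as this one was, that have two or more such bonds and are more negative at the transition state than at either end of the path; C4 is among the 95 with the lowest sum at the transition state.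

For the opening of the ring at C1-C4 and C6-O2, the calculation gives a barrier of 55.4 kcal/mol in electronic energy above the minimum at the reactant end of the path at ωB97M-V/def2-TZVP//B3LYP-D3(BJ)/def2-SVP in the gas phase.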